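In `C/[C:8](N)=[N:7]/O[C:2](O)=[O:1]>>C[C:8]1(N)[O:1][C:2]2(O)O[N:7]21`, C2-N7 and C8-O1 have to be made while the double bonds C2-O1 and C8-N7 drop to single bonds: how far does the barrier of this step differ between two kinds of calculation on one set of geometries, does the step go with its class, and what is to be allowed for on a next step of the class? A class here gathers steps in which the same bonds change; in this step a carbon-nitrogen bond forms, a carbon-oxygen bond forms, a carbon-nitrogen double bond becomes a single bond and a carbon-oxygen double bond becomes a single bond; its fellow members are steps that start from one molecule, from two public data sets, recomputed here. The sorting looks at the changing bonds and at which of them share an atom, at nothing beyond in the molecule; the members hold up to 8 non-hydrogen atoms.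

The reactant is an open chain whose backbone runs from C8 through N7 and an unlabelled oxygen to C2. C8 carries a methyl group and an amino group beside its double bond to N7. N7 has a single bond to the chain oxygen, and that oxygen has a single bond to C2. C2 carries a hydroxy group beside its double bond to O1. C2 and N7 are both bonded to the chain oxygen, and C8 and O1 stand at the two ends of the backbone. The product has two rings as drawn, and they share the new C2-N7 bond: a three-membered ring of C2, N7 and the chain oxygen, and a four-membered ring of C2, N7, C8 and O1. C2 now bears O1, N7, the chain oxygen and the hydroxy group, all by single bonds. C8 bears the methyl group, the amino group, N7 and O1. N7 is bonded to C2, C8 and the chain oxygen.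

Counted from the minimum at the reactant end of the path: electronic energies, gas phase, geometries from B3LYP-D3(BJ)/def2-SVP throughout. 61.4 kcal/mol at B3LYP/def2-SVP, 60.1 kcal/mol at B3LYP-D3(BJ)/def2-SVP: this step's barrier moves by -1.3 kcal/mol between the two. The 36 steps of its class computed alike show -0.1 kcal/mol in the median for that change, eight of ten between -0.9 kcal/mol and +0.3 kcal/mol: this step lies under the lower end of that span. A small median move, -0.1 kcal/mol: the allowance is what to mind; for a next step computed alike expect the barrier at B3LYP-D3(BJ)/def2-SVP within 0.8 kcal/mol of its barrier at B3LYP/def2-SVP plus the class's median: it held in eight of ten or more of these steps. Taken as it is, this step's barrier at B3LYP/def2-SVP misses the one at B3LYP-D3(BJ)/def2-SVP by 1.3 kcal/mol; with the median added it reads 61.3 kcal/mol and misses by 1.2 kcal/mol: outside the allowance. This step is itself among the 36 steps counted.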